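Student: When somebody quotes the barrier of this cycloaddition, which number do they mean?

Begin with the structures. In `COC(=O)[C:5](C#N)=[N+:6]=[N-:4]` the carbon C5 carries an ester group and a cyano group, and it is joined to N6, which is joined to the terminal N4. In `C[C:9]#[C:8]CO` C9 bears a methyl group and C8 a hydroxymethyl group. The bond C5-C9 forms and the bond N4-C8 forms, and the product `COC(=O)[C@:5]1(C#N)[N:6]=[N:4][C:8](CO)=[C:9]1C` holds a ring of five atoms in which C5 has four single bonds.

The forecaster reasoned that the two groups on C5 stabilise the diazo compound and make it an electrophilic partner. It reasoned that an alkyne with only alkyl-type substituents offers limited activation, so the barrier should lie in the middle of the usual range for such additions. For the reaction energy the forecaster argued that trading two pi bonds for two sigma bonds should release much energy. It thought that a stabilised reactant and a non-aromatic ring with a quaternary centre would temper this.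

Now a convention is needed: barriers are counted from the separated molecules; unless something else is named they are given in electronic energy, in the gas phase, at ωB97M-V/def2-TZVP//B3LYP-D3(BJ)/def2-SVP. With that settled, the calculation gives a 21.4 kcal/mol barrier in electronic energy above the separated molecules at ωB97M-V/def2-TZVP//B3LYP-D3(BJ)/def2-SVP in the gas phase. On the height of the saddle point, the blind forecast of 18.0 kcal/mol for the barrier in electronic energy above the separated molecules at ωB97M-V/def2-TZVP//B3LYP-D3(BJ)/def2-SVP in the gas phase lies 3.4 kcal/mol under the calculated value. Across the whole step the computed result is a reaction energy in electronic energy between the separate, relaxed molecules of the two sides at ωB97M-V/def2-TZVP//B3LYP-D3(BJ)/def2-SVP in the gas phase that comes to -43.7 kcal/mol. The blind forecast of -33.0 kcal/mol for the reaction energy in electronic energy between the separate, relaxed molecules of the two sides at ωB97M-V/def2-TZVP//B3LYP-D3(BJ)/def2-SVP in the gas phase lies 10.7 kcal/mol over the calculated value.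

Next, change the kind of energy and keep the same saddle point. As a start, going from electronic energy to electronic energy with zero-point energy at B3LYP-D3(BJ)/def2-SVP in the gas phase moves the barrier, counted from the separated molecules, by 1.0 kcal/mol, which counts as about the same. One step on, going from electronic energy to enthalpy at B3LYP-D3(BJ)/def2-SVP in the gas phase moves the barrier, counted from the separated molecules, by 0.4 kcal/mol, which counts as about the same. Then comes the thermal and entropic part: going from electronic energy to free energy (harmonic, 1 atm) at B3LYP-D3(BJ)/def2-SVP in the gas phase raises the barrier, counted from the separated molecules, by 14.9 kcal/mol. The standard state names the concentration or pressure at which each species is counted, for dissolved species commonly one mole per litre. With the low modes damped and that concentration chosen, the same step has a 34.6 kcal/mol barrier in free energy (low modes after Grimme, 1 M) above the separated molecules at ωB97M-V/def2-TZVP//B3LYP-D3(BJ)/def2-SVP in the gas phase.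

Finally, the starting point of the count. The two partners can form a complex, and taking it as the zero yields a 28.2 kcal/mol barrier in electronic energy above the complex of the two partners at ωB97M-V/def2-TZVP//B3LYP-D3(BJ)/def2-SVP in the gas phase.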